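`F[C:1]1=[C:9](Cl)[CH2:3][C:7](=[O:2])[CH2:8]1`

What sits at the reacting atoms? The ketone carbon C7 stands between two methylene carbons, C8 and C3; next to these, fluorine sits on C1 and chlorine on C9. Drawn with its labels, the step is `F[C:1]1=[C:9](Cl)[CH2:3][C:7](=[O:2])[CH2:8]1>>[O+:2]#[C-:7].F[C:1](=[CH2:8])[C:9](Cl)=[CH2:3]`.

As drawn, from left to right, this step is a cheletropic loss of carbon monoxide from a cyclic ketone to a diene.

Which molecules stand on each side? The one reactant, `O=C1CC(F)=C(Cl)C1`, is a five-membered cyclic ketone. The product side holds two molecules: carbon monoxide, `[C-]#[O+]`, and the open-chain diene `C=C(F)C(=C)Cl`.

Which bonds are gone? Two bonds break: C8-C7 and C3-C7.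

Which bonds are new on the product side? C8-C1 rises to a double bond, and C9-C3 rises to a double bond. C1-C9 drops to a single bond. C8 and C3 are now the methylene ends of the diene.

What becomes of the carbonyl group? C7-O2, drawn double in the ketone, is drawn triple in carbon monoxide, with a formal positive charge on O2 and a formal negative charge on C7.

Energies, geometries and harmonic frequencies alike come from B3LYP-D3(BJ)/def2-SVP, gas phase; throughout this class one molecule becomes two; for both reaction energies the reactant side's energy is taken off the product side's: a difference between the separate, relaxed molecules of the two sides; free energies are for ideal gases at 298.15 K, each species at 1 atm. This step's reaction energy is 26.1 kcal/mol in electronic energy and 11.2 kcal/mol in free energy: a correction of -14.9 kcal/mol. By itself the entropy term is -12.0 kcal/mol: each of the two products has translation and rotation of its own, where the one reactant had a single share; the rest of the correction, -2.9 kcal/mol, is zero-point energy and thermal enthalpy. Over all 8,144 computed steps in which one molecule becomes two, whatever their class, none larger than 24 non-hydrogen atoms, the median correction is -15.1 kcal/mol, four in five from -17.1 kcal/mol to -13.3 kcal/mol; for a similar step of a class not counted here: take 15.1 kcal/mol off its electronic reaction energy; margin 2.0 kcal/mol. The margin is too narrow for some kinds of splitting, though, which take off about 18 kcal/mol. Within the class, over 454 counted steps, the correction has its median at -14.8 kcal/mol; -15.3 kcal/mol to -14.1 kcal/mol holds four of five; this step's own correction lies inside that range. The class's rule gives a further step's reaction energy in free energy as its electronic reaction energy less 14.8 kcal/mol, give or take 0.7 kcal/mol, that range's farthest reach from its median; what the margin covers is the correction's spread, not the error of a reaction energy. For this step the coarser estimate is 11.0 kcal/mol, the computed value 11.2 kcal/mol: 0.2 kcal/mol away, inside the coarser rule's margin of 2.0 kcal/mol. By the class's rule the estimate is 26.1 kcal/mol less 14.8 kcal/mol, or 11.3 kcal/mol: a gap of 0.1 kcal/mol to the computed 11.2 kcal/mol, inside that rule's margin of 0.7 kcal/mol; of the two the class's rule lands nearer.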